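`[CH:1]#[N+:2][NH-:6].C[C:8]#[C:5]c1ccco1`

Two bonds have to be made, C1-C8 and N6-C5, and none has to break outright, as the drawn reaction shows: `[CH:1]#[N+:2][NH-:6].C[C:8]#[C:5]c1ccco1>>C[c:8]1[cH:1][n:2][nH:6][c:5]1-c1ccco1`. The step drawn here, read from left to right, is a 1,3-dipolar cycloaddition of a nitrile imine to an alkyne.

On the left stands `[CH:1]#[N+:2][NH-:6]`, a chain of three atoms. C1 carries one hydrogen and is triply bonded to N2, which bears the formal positive charge; N2 is joined to N6, which carries one hydrogen and the formal negative charge. Its partner `C[C:8]#[C:5]c1ccco1` is an alkyne with a methyl group on C8 and a furan ring on C5. C1 has to reach C8, and N6 has to reach C5. In `C[c:8]1[cH:1][n:2][nH:6][c:5]1-c1ccco1` the methyl group stands on C8 and the furan ring on C5, inside a five-membered ring of C1, N2, N6, C5 and C8. The triple bonds C1-N2 and C8-C5 end up as ring bonds.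

The saddle point and the minima on both sides were optimised at B3LYP-D3(BJ)/def2-SVP, and at that saddle point the reacting atoms form a ring of five atoms. Every other level here is a single point on those geometries. Two things are open for anyone planning this ring closure. How high is the barrier? And how far does that number differ from level to level? What follows is electronic energy at B3LYP-D3(BJ)/def2-SVP in the gas phase, with each barrier counted from the separated molecules, wherever nothing else is named. The level of the geometry itself gives a barrier of 7.5 kcal/mol in electronic energy above the separated molecules at B3LYP-D3(BJ)/def2-SVP in the gas phase.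

Now the single points. With the basis set held and the functional swapped, the calculation shows a barrier of 7.0 kcal/mol in electronic energy above the separated molecules at PBE0-D3(BJ)/def2-SVP//B3LYP-D3(BJ)/def2-SVP in the gas phase. Change both, and the result is a barrier of 8.5 kcal/mol in electronic energy above the separated molecules at M06-2X/6-31G(d)//B3LYP-D3(BJ)/def2-SVP in the gas phase. Of the two levels left, one gives a barrier of 10.6 kcal/mol in electronic energy above the separated molecules at ωB97M-V/def2-TZVP//B3LYP-D3(BJ)/def2-SVP in the gas phase. The other comes to a barrier of 11.3 kcal/mol in electronic energy above the separated molecules at ωB97X-D/6-311+G(d,p)//B3LYP-D3(BJ)/def2-SVP in the gas phase.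

The other end of the path is the finished ring, and the question there is how much energy separates it from the two starting molecules. The first value is a reaction energy that comes to -108.5 kcal/mol in electronic energy between the separate, relaxed molecules of the two sides at B3LYP-D3(BJ)/def2-SVP in the gas phase. Next comes a reaction energy that comes to -119.2 kcal/mol in electronic energy between the separate, relaxed molecules of the two sides at PBE0-D3(BJ)/def2-SVP//B3LYP-D3(BJ)/def2-SVP in the gas phase. After that stands a reaction energy that comes to -114.6 kcal/mol in electronic energy between the separate, relaxed molecules of the two sides at M06-2X/6-31G(d)//B3LYP-D3(BJ)/def2-SVP in the gas phase. The calculation then has a reaction energy that comes to -110.0 kcal/mol in electronic energy between the separate, relaxed molecules of the two sides at ωB97M-V/def2-TZVP//B3LYP-D3(BJ)/def2-SVP in the gas phase. The last of the five is a reaction energy that comes to -110.8 kcal/mol in electronic energy between the separate, relaxed molecules of the two sides at ωB97X-D/6-311+G(d,p)//B3LYP-D3(BJ)/def2-SVP in the gas phase.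

How does each barrier stand against the one from the level of the geometry? Take the shifts in the same order. For the level that shares its basis set, from B3LYP-D3(BJ)/def2-SVP to PBE0-D3(BJ)/def2-SVP//B3LYP-D3(BJ)/def2-SVP the barrier, counted from the separated molecules, moves by 0.5 kcal/mol: the two values count as about the same; both barriers are in electronic energy in the gas phase. Next, from B3LYP-D3(BJ)/def2-SVP to ωB97M-V/def2-TZVP//B3LYP-D3(BJ)/def2-SVP the barrier, counted from the separated molecules, rises by 3.1 kcal/mol; both barriers are in electronic energy in the gas phase. And for the last level, from B3LYP-D3(BJ)/def2-SVP to ωB97X-D/6-311+G(d,p)//B3LYP-D3(BJ)/def2-SVP the barrier, counted from the separated molecules, rises by 3.8 kcal/mol; both barriers are in electronic energy in the gas phase.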